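At the reactant end of the path every bond stands as drawn: `C[c:2]1nc[cH:4][n:1][n:3]1.COC(C)(C)[C:8]#[CH:5]>>COC(C)(C)[c:8]1[c:2](C)nc[cH:4][cH:5]1.[N:1]#[N:3]`. The ring of `C[c:2]1nc[cH:4][n:1][n:3]1` has six members, three of them nitrogen. Inside it, N1 and N3 are neighbours. C2 carries the methyl group and is bonded to N3; C4 carries a hydrogen and is bonded to N1. In `[CH:5]#[C:8]C(C)(C)OC` a triple bond joins C8 and C5: C5 carries a hydrogen, and C8 carries a carbon with two methyl groups and a methoxy group. Now the right-hand side. C2-C8 and C4-C5 are new bonds, and C2-N3 and N1-C4 are lost, so two bonds form and two break. N1 and N3 go off as `N#N`. C2, C4, C5 and C8 stay in `COC(C)(C)c1cccnc1C`. Its ring has six members, one of them nitrogen. That much the drawing settles; the rest has to come from the calculation.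

The step drawn here, read from left to right, is a Diels-Alder reaction of a triazine or pyridazine with an alkyne in which dinitrogen leaves in the same kinetic step. From the saddle point the path followed at this level leads down to the aromatic ring and dinitrogen and passes the bicyclic adduct's geometry without stopping at a minimum.

The level is B3LYP-D3(BJ)/def2-SVP in the gas phase, the energies are given in electronic energy and a barrier is counted from the complex of the two partners, unless something else is named. By bond order is meant the Wiberg bond order in the IAO basis, by charge the IAO charge.

Where on the path does the transition state lie? The transition state lies at 17% of the stretch of the path in which the bonds change. How do C2-C8 and C4-C5 stand there, and C2-N3 and N1-C4? At 17% of the stretch of the path in which the bonds change, the electronic energy at B3LYP-D3(BJ)/def2-SVP in the gas phase is 30.6 kcal/mol above the complex of the two partners, with C2-C8 at 2.40 Å (bond order 0.27), C4-C5 at 2.03 Å (0.42), C2-N3 at 1.39 Å (1.23), N1-C4 at 1.39 Å (1.22). How high is the barrier? The calculation gives a barrier of 30.6 kcal/mol above the complex of the two partners, in electronic energy at B3LYP-D3(BJ)/def2-SVP in the gas phase. Beside it stands a barrier of 32.7 kcal/mol above the complex of the two partners, in electronic energy at ωB97M-V/def2-TZVP//B3LYP-D3(BJ)/def2-SVP in the gas phase. Is a saddle point at that place early or late? Early or late is judged here by the bond orders: on average the four forming and breaking bonds have come 21% of their way at the transition state (early under 40%, late over 60%), which makes it early; the place on the way, in per cent of the stretch, is a second measure.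

Do C4-C5 and C2-N3 change together, or one after the other? Along the path C4-C5 changes before C2-N3. And C2-C8 against N1-C4? Along the path N1-C4 lags behind C2-C8. What of the two bonds that break, C2-N3 and N1-C4: do they keep pace? Along the path N1-C4 and C2-N3 change together. Which place on the stretch marks the midway change for C4-C5 and C2-C8? C4-C5 has made half of its change by 27% of the stretch of the path in which the bonds change, and C2-C8 has made half of its change by 35% of that stretch. The same test for C2-N3 and N1-C4? C2-N3 has made half of its change by 67% of that stretch, and N1-C4 has made half of its change by 66% of that stretch. The path runs in two stages through a single transition state, with no minimum between them.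

At the next point to check, what remains of C2-N3 and N1-C4, and where do C2-C8 and C4-C5 stand? At 50% of the stretch of the path in which the bonds change, the electronic energy at B3LYP-D3(BJ)/def2-SVP in the gas phase is 11.7 kcal/mol below the complex of the two partners, with C2-C8 at 1.65 Å (bond order 0.93), C4-C5 at 1.52 Å (1.00), C2-N3 at 1.54 Å (0.88), N1-C4 at 1.54 Å (0.89). The point at 50% of that stretch is not the path's end: its energy stands 76.7 kcal/mol above the minimum at the product end of the path. The step has a reaction energy of -88.4 kcal/mol between the minima at the two ends of the path, in electronic energy at B3LYP-D3(BJ)/def2-SVP in the gas phase.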